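`Clc1cccc(/[CH:8]=[S+:4]/[O-:5])c1.CS[CH:1]=[CH2:7]`

Question: how does the sulfine add to the alkene below, where on the path does the transition state lie, and in what order do the new bonds appear?

Answer: the bonds to be made are C8-C7 and O5-C1, in the reaction `Clc1cccc(/[CH:8]=[S+:4]/[O-:5])c1.CS[CH:1]=[CH2:7]>>CS[C@H:1]1[O:5][S:4][C@H:8](c2cccc(Cl)c2)[CH2:7]1`. On the way, C8-S4 drops to a single bond, and C7-C1 drops to a single bond. One partner is `Clc1cccc(/[CH:8]=[S+:4]/[O-:5])c1`: C8 carries the chlorophenyl ring and a hydrogen and is double-bonded to S4, while S4 carries the formal plus charge and is bonded to O5, which carries the formal minus charge. The other partner is `CS[CH:1]=[CH2:7]`: C1 carries the methylthio group and is double-bonded to C7, the methylene end. C8 therefore has to meet C7, and O5 has to meet C1. The product `CS[C@@H:1]1[CH2:7][C@@H:8](c2cccc(Cl)c2)[S:4][O:5]1` holds a five-membered ring. Going round it, O5 is bonded to S4, S4 to C8, C8 to C7, C7 to C1, and C1 back to O5. C1 keeps the methylthio group and C8 keeps the chlorophenyl ring.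

The step drawn here, read from left to right, is a 1,3-dipolar cycloaddition of a sulfine (a thiocarbonyl oxide) to an alkene. The path treated here is the exo one, with the methylthio group as the reference group. For the numbers that now come, barriers are counted from the complex of the two partners; unless something else is named they are given in electronic energy, in the gas phase, at B3LYP-D3(BJ)/def2-SVP. For the bonds, bond orders are Wiberg bond orders in the IAO basis. Open are the place of the transition state, the height of the barrier and the order of the two new bonds.

Start with the pairs C8 and C7, O5 and C1: at 2% of the stretch of the path in which the bonds change the electronic energy at B3LYP-D3(BJ)/def2-SVP in the gas phase is 6.2 kcal/mol above the complex of the two partners, with C8-C7 at 2.64 Å (bond order 0.07), O5-C1 at 2.76 Å (0.04).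

Where does the transition state lie? The transition state comes at 39% of the stretch of the path in which the bonds change. How far have the bond changes come there? Judged by how far the bond changes have come at the transition state, 35% on average (under 40% early, over 60% late), the transition state is early; the per cent of the stretch says where it lies on the way, which is another measure. How high is the barrier? Computed, the step has a barrier in electronic energy above the complex of the two partners at B3LYP-D3(BJ)/def2-SVP in the gas phase that comes to 13.3 kcal/mol, and beside it stands a barrier in electronic energy above the complex of the two partners at ωB97M-V/def2-TZVP//B3LYP-D3(BJ)/def2-SVP in the gas phase that comes to 18.6 kcal/mol.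

Do C8-C7 and O5-C1 change together or one after the other? Along the path O5-C1 lags behind C8-C7. In numbers, C8-C7 is half changed at 40% of the stretch of the path in which the bonds change, and O5-C1 is half changed at 66% of that stretch. The path runs in one stage.

Now the same pairs, C8 and C7, O5 and C1: at 76% of the stretch of the path in which the bonds change the electronic energy at B3LYP-D3(BJ)/def2-SVP in the gas phase is 4.6 kcal/mol below the complex of the two partners, with C8-C7 at 1.59 Å (bond order 0.93), O5-C1 at 1.96 Å (0.62). The point at 76% of that stretch is not the path's end: its energy stands 28.3 kcal/mol above the minimum at the product end of the path. The calculation gives a reaction energy of -32.9 kcal/mol in electronic energy between the minima at the two ends of the path at B3LYP-D3(BJ)/def2-SVP in the gas phase.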